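In `O=[C:8]1[C@@H:9]2C[C@H](c3ncco3)[C@@H:5]([CH:6]=[CH:7]2)[O:1]1>>O=[C:8]=[O:1].c1coc([C@H]2C[CH:9]=[CH:7][CH:6]=[CH:5]2)n1`, the carbonyl carbon C8 is bonded to C9 and reaches C5 through the ring oxygen O1. The carbon beside C5 carries the oxazolyl group, and a methylene links that carbon to C9. C5 and C9 are also joined through C6 and C7, which share a double bond. So carbon and oxygen form a two-atom bridge across a six-membered ring.

What has to change? C9-C8 and C5-O1 break, which frees the bridge as carbon dioxide. In the same step C9-C7 and C6-C5 each rise to a double bond, C7-C6 drops to a single bond, and O1-C8 rises to a double bond. The ring left behind is a diene with the oxazolyl group on its saturated carbon. The step drawn here, read from left to right, is a retro-Diels-Alder loss of carbon dioxide from the bicyclic adduct of a 2-pyrone and an alkene.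

What might one foresee for the energies? From the structures one would expect a pericyclic transition state. The forecaster judged the oxazolyl group a spectator that should leave the barrier near that of the unsubstituted bicyclic lactone. The forecaster reasoned that the loss of the bicyclic framework should lower the barrier relative to a simple hydrocarbon case. The forecaster also reasoned that two strong carbon-oxygen double bonds and a conjugated diene should outweigh the two lost sigma bonds. It concluded that the step should be downhill in electronic energy.

How high is the saddle point? Unless the sentence names something else, read every energy as electronic energy at ωB97M-V/def2-TZVP on geometries from B3LYP-D3(BJ)/def2-SVP in the gas phase and every barrier as measured from the reactant at its lowest located minimum. The climb comes to a barrier of 39.9 kcal/mol above the reactant at its lowest located minimum, in electronic energy at ωB97M-V/def2-TZVP//B3LYP-D3(BJ)/def2-SVP in the gas phase. The blind forecast of 33.0 kcal/mol for the barrier in electronic energy above the reactant at its lowest located minimum at ωB97M-V/def2-TZVP//B3LYP-D3(BJ)/def2-SVP in the gas phase was 6.9 kcal/mol too low.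

Where does the count begin? This one reactant offers a second starting point, and with it the same saddle point has a barrier of 40.0 kcal/mol above the minimum at the reactant end of the path, in electronic energy at ωB97M-V/def2-TZVP//B3LYP-D3(BJ)/def2-SVP in the gas phase.

What does the level of theory do to the number? One set of structures, the saddle point and the minima on both sides as optimised at B3LYP-D3(BJ)/def2-SVP, gives a barrier in electronic energy above the reactant at its lowest located minimum in the gas phase of 32.9 kcal/mol at B3LYP-D3(BJ)/def2-SVP, 39.9 kcal/mol at M06-2X/6-311+G(d,p), 40.5 kcal/mol at M06-2X/def2-TZVP, 40.2 kcal/mol at ωB97X-D/def2-SVP and 39.9 kcal/mol at ωB97M-V/def2-TZVP. Pair by pair, from B3LYP-D3(BJ)/def2-SVP to M06-2X/6-311+G(d,p)//B3LYP-D3(BJ)/def2-SVP the barrier, counted from the reactant at its lowest located minimum, rises by 7.0 kcal/mol; both barriers are in electronic energy in the gas phase. With the wider basis of that functional, from B3LYP-D3(BJ)/def2-SVP to M06-2X/def2-TZVP//B3LYP-D3(BJ)/def2-SVP the barrier, counted from the reactant at its lowest located minimum, rises by 7.6 kcal/mol; both barriers are in electronic energy in the gas phase. For the remaining functional, from B3LYP-D3(BJ)/def2-SVP to ωB97X-D/def2-SVP//B3LYP-D3(BJ)/def2-SVP the barrier, counted from the reactant at its lowest located minimum, rises by 7.3 kcal/mol; both barriers are in electronic energy in the gas phase.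

What does a surrounding medium do? The barrier, counted from the reactant at its lowest located minimum, falls by 2.0 kcal/mol on the way from the gas phase into a conductor-like polarizable continuum model of acetonitrile, at B3LYP-D3(BJ)/def2-SVP, in electronic energy. With the second model of that solvent, the barrier, counted from the reactant at its lowest located minimum, falls by 1.7 kcal/mol on the way from the gas phase into the SMD (solvation model based on density) continuum model of acetonitrile, at B3LYP-D3(BJ)/def2-SVP, in electronic energy. Turning to the other solvent, the barrier, counted from the reactant at its lowest located minimum, moves by 1.0 kcal/mol on the way from the gas phase into a conductor-like polarizable continuum model of toluene, at B3LYP-D3(BJ)/def2-SVP, in electronic energy: the two values count as about the same. In its second model, the barrier, counted from the reactant at its lowest located minimum, moves by 0.6 kcal/mol on the way from the gas phase into the SMD (solvation model based on density) continuum model of toluene, at B3LYP-D3(BJ)/def2-SVP, in electronic energy: the two values count as about the same.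

Where does the step lead? The path ends with a reaction energy of -5.9 kcal/mol between the minima at the two ends of the path, in electronic energy at ωB97M-V/def2-TZVP//B3LYP-D3(BJ)/def2-SVP in the gas phase. It also carries a reaction energy of -9.1 kcal/mol between the minima at the two ends of the path, in electronic energy at B3LYP-D3(BJ)/def2-SVP in the gas phase. The step closes with a reaction energy of -1.7 kcal/mol between the separate, relaxed molecules of the two sides, in electronic energy at ωB97M-V/def2-TZVP//B3LYP-D3(BJ)/def2-SVP in the gas phase. The blind forecast of -14.0 kcal/mol for the reaction energy in electronic energy between the separate, relaxed molecules of the two sides at ωB97M-V/def2-TZVP//B3LYP-D3(BJ)/def2-SVP in the gas phase was 12.3 kcal/mol too low.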